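A: Start with the ester `CS[C:7](=[S:3])[O:9][CH2:2][CH2:5]c1ccc(C#N)cc1`. C7 carries a methylthio group, the doubly bonded S3 and O9. O9 is joined to the methylene carbon C2, and C2 is joined to C5. C5 bears H5 and a benzene ring with a cyano group at the para position.

B: Write the step out.

A: As drawn: `CS[C:7](=[S:3])[O:9][CH2:2][CH2:5]c1ccc(C#N)cc1>>CS[C:7]([SH:3])=[O:9].N#Cc1ccc([CH:5]=[CH2:2])cc1`. As drawn, from left to right, this step is a Chugaev elimination.

B: Which bonds change?

A: H5-S3 forms, H5-C5 breaks and C2-O9 breaks. In the same step C5-C2 rises to a double bond, O9-C7 rises to a double bond and C7-S3 drops to a single bond. In the transition state the reacting atoms form a ring of six atoms.

B: What would one expect from the structures alone?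

A: The forecaster reasoned that all these changes would run in a single stage. It reasoned that S3 would be a good acceptor for the hydrogen. The forecaster thought that breaking C2-O9 would put positive character on C2, and that only the developing double bond to C5 would relieve it. The forecaster reasoned that the cyano group would help H5 to move first. The forecaster expected H5-S3 to form before C2-O9 breaks. The transition state should stand in the middle of the path. The forecaster judged that the height of the barrier would come from C2-O9 breaking with no particularly good leaving group, and it guessed a figure for that barrier.

B: What are the terms for the calculation?

A: Unless something else is named, an energy here is an electronic energy at B3LYP-D3(BJ)/def2-SVP in the gas phase and a barrier is counted from the minimum at the reactant end of the path. Further, the bond orders are of Wiberg's kind, in the IAO basis and the charges are IAO charges.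

B: How do H5-S3, H5-C5 and C2-O9 stand near the start of the stretch?

A: At 1% of the stretch of the path in which the bonds change, the electronic energy at B3LYP-D3(BJ)/def2-SVP in the gas phase is 17.8 kcal/mol above the minimum at the reactant end of the path, with H5-S3 at 2.22 Å (bond order 0.05), H5-C5 at 1.10 Å (0.87), C2-O9 at 1.52 Å (0.86).

B: Where does the transition state lie?

A: The transition state lies at 50% of the stretch of the path in which the bonds change. On its position, the blind forecast that the transition state would be central holds: at the transition state the three forming and breaking bonds stand, on average, at 47% of their change in bond order; under 40% counts as early and over 60% as late, so it is central; the per cent of the stretch measures something else, the place on the way.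

B: How high is it?

A: The calculation gives a barrier that comes to 43.3 kcal/mol in electronic energy above the minimum at the reactant end of the path at ωB97M-V/def2-TZVP//B3LYP-D3(BJ)/def2-SVP in the gas phase. Next to it stands a barrier that comes to 37.4 kcal/mol in electronic energy above the minimum at the reactant end of the path at B3LYP-D3(BJ)/def2-SVP in the gas phase. On the height, the blind forecast of 36.0 kcal/mol for the barrier in electronic energy above the minimum at the reactant end of the path at B3LYP-D3(BJ)/def2-SVP in the gas phase was 1.4 kcal/mol too low, which counts as a hit.

B: Do the bonds change together or one after the other?

A: H5-S3 is half changed at 54% of the stretch of the path in which the bonds change, H5-C5 is half changed at 52% of that stretch and C2-O9 is half changed at 46% of that stretch. The blind forecast that H5-S3 would change before C2-O9 along the path is one that the numbers lean against: they put C2-O9 ahead, though not by enough on every measure for a firm call.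

B: And the shape of the path as a whole?

A: The forecast that the path would run in one stage holds: the path runs in one stage.

B: What of H5-S3, H5-C5 and C2-O9 near the close of the stretch?

A: At 99% of the stretch of the path in which the bonds change, the electronic energy at B3LYP-D3(BJ)/def2-SVP in the gas phase is 17.4 kcal/mol above the minimum at the reactant end of the path, with H5-S3 at 1.35 Å (bond order 0.92), H5-C5 at 1.98 Å (0.04), C2-O9 at 2.33 Å (0.05). The path goes on beyond the point at 99% of that stretch: the energy there is still 14.3 kcal/mol above the minimum at the product end of the path. The step has a reaction energy that comes to 3.1 kcal/mol in electronic energy between the minima at the two ends of the path at B3LYP-D3(BJ)/def2-SVP in the gas phase.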